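`C[C:9]1=[C:8](F)[CH2:1][C:7](=[O:4])[CH2:6]1>>C[C:9]([C:8](F)=[CH2:1])=[CH2:6].[C-:7]#[O+:4]`

`C[C:9]1=[C:8](c2ccncc2)[CH2:1][C:7](=[O:4])[CH2:6]1>>C[C:9]([C:8](c1ccncc1)=[CH2:1])=[CH2:6].[C-:7]#[O+:4]`

The pair shown is made of two reactions of a single class: from left to right as drawn, a cheletropic loss of carbon monoxide from a cyclic ketone to a diene each time.

Common to the fluoro member and the 4-pyridyl member is the frame of the left-hand side: one molecule with a five-membered carbon ring, C1, C7, C6, C9 and C8 in ring order, in which C7 carries the carbonyl oxygen O4, C8 and C9 are joined by a double bond, and C9 bears a methyl group. The right-hand side of each member holds two molecules, an open-chain diene and carbon monoxide. The changes in the bonds are the same in both members. C1-C7 breaks and C6-C7 breaks, the ring is gone, and C7 with O4 stands apart as carbon monoxide, where C7-O4 is drawn as a triple bond in place of the double bond of the ketone. In the diene, C1-C8 rises to a double bond, C9-C6 rises to a double bond, and C8-C9 drops to a single bond. The one group that is changed is the substituent on C8: a fluorine atom in the fluoro member, a 4-pyridyl ring in the 4-pyridyl member. C8 holds neither of the two broken bonds, its neighbour C1 holds one, and on each side the group is attached directly to C8, an atom whose bonds to C1 and C9 change order.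

A difference of 1.0 kcal/mol or less is too close to call; above that, the lower reaction energy is the more negative or less positive one; the level B3LYP-D3(BJ)/def2-SVP and the gas phase are common to the four reaction energies; either member's reaction energy is a difference between the separate, relaxed molecules of the two sides: right-hand side less left-hand side; the four numbers rest on the structures optimised at B3LYP-D3(BJ)/def2-SVP, on which the harmonic frequencies are computed at the same level; in the free energies the temperature is 298.15 K and each molecule is an ideal gas at 1 atm; one molecule ends as two in both reactions: translation and rotation are gained at the cost of vibration, a gain of entropy that the free energy counts and the electronic energy does not. The fluoro member has a reaction energy of 28.2 kcal/mol in electronic energy, the 4-pyridyl member one of 32.7 kcal/mol; the fluoro member's reaction energy is the lower of the two, by 4.5 kcal/mol. The fluoro member's reaction energy in free energy amounts to 13.9 kcal/mol, the 4-pyridyl member's to 18.4 kcal/mol; the fluoro member's reaction energy is the lower of the two, by 4.5 kcal/mol. The difference, the 4-pyridyl member's reaction energy less the fluoro member's, is what a formal exchange would cost or give: the 4-pyridyl member's reaction forwards together with the fluoro member's backwards. Between electronic energy and free energy the shifts in reaction energy are -14.3 kcal/mol for the fluoro member, -14.3 kcal/mol for the 4-pyridyl member: the difference stays at +4.5 kcal/mol, the same to the tenth. For this class the count runs over 320 pairs, which draw on 264 reactions: signs aside, the median is 14.8 kcal/mol for a reaction energy's shift and 0.3 kcal/mol for a difference's change, and 0.7 kcal/mol bounds the change in eight pairs out of ten; for the 192 pairs that can be ranked in electronic energy, the ranking in free energy is the same in 163, reversed in none and too close to call in 29; this pair is part of that count. Given a further pair from this class, take the difference as it stands in electronic energy and use that value in free energy: eight pairs out of ten stay within 0.7 kcal/mol; in 163 of the 192 ranked pairs the lower member stays the same; for a single reaction energy the median shift is 14.8 kcal/mol, two times the difference's 0.3 kcal/mol or more; agreement between the two settings is counted; the accuracy of the harmonic treatment is a separate matter. In this pair the difference is the same to the tenth at both settings, within the rule's 0.7 kcal/mol; in electronic energy as in free energy, the lower reaction energy belongs to the fluoro member.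

How often such an estimate holds was counted on some computed cases of the class; for further cases it may hold less often.

The electronic reaction energies are better taken from ωB97M-V/def2-TZVP, which on the same geometries gives +23.1 kcal/mol for the fluoro member and +26.6 kcal/mol for the 4-pyridyl member.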